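`[CH:1]#[N+:8][O-:7].C[C:2](C(F)(F)F)=[O:3]`

Two bonds have to be made, C1-O3 and O7-C2, and no bond is broken outright in `[CH:1]#[N+:8][O-:7].C[C:2](C(F)(F)F)=[O:3]>>C[C@@:2]1(C(F)(F)F)[O:7][N:8]=[CH:1][O:3]1`.

As drawn, from left to right, this step is a 1,3-dipolar cycloaddition of a nitrile oxide to a carbonyl group.

The left side holds two small molecules. One is `[CH:1]#[N+:8][O-:7]`, a chain of three heavy atoms: C1 carries one hydrogen and a triple bond to N8, and N8 is bonded to O7. As drawn, N8 bears a positive formal charge and O7 a negative one. The other is `C[C:2](=[O:3])C(F)(F)F`, a ketone whose carbonyl carbon C2 carries a methyl group and a trifluoromethyl group, with a double bond to the carbonyl oxygen O3.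

Each end of the chain picks up one end of the carbonyl group. C1-O3 is the new bond from the carbon end of the chain to the carbonyl oxygen, and O7-C2 is the new bond from the oxygen end of the chain to the carbonyl carbon. O3-C2 drops to a single bond, and C1-N8 drops to a double bond.

The right side is one molecule, `C[C@:2]1(C(F)(F)F)[O:3][CH:1]=[N:8][O:7]1`, with a ring of five atoms: C2, O7, N8, C1 and O3. The formal charges on N8 and O7 are gone. C2 now bears four different groups, and the drawing shows one of its two mirror-image forms.

Energies, geometries and harmonic frequencies alike come from B3LYP-D3(BJ)/def2-SVP, gas phase; both reaction energies are differences between the separate, relaxed molecules of the two sides, product side less reactant side; in this class two molecules become one.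

This step's reaction energy: -34.8 kcal/mol in electronic energy, -30.0 kcal/mol with zero-point energy; the correction is +4.8 kcal/mol.

The correction is a change in zero-point energy, the energy that every vibration keeps even at absolute zero: one molecule made from two has more vibrations than the two had together.

Over all 22,029 computed steps in which two molecules become one, whatever their class, none larger than 28 non-hydrogen atoms, the corrections have their median at +4.5 kcal/mol; +3.4 kcal/mol to +5.6 kcal/mol holds four in five; so a step of no known class is estimated by its electronic reaction energy plus 4.5 kcal/mol, with 1.1 kcal/mol as the margin. That count is mostly of cycloadditions, though, and a whole class of any kind can lie outside its margin.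

The 73 steps counted for this class have their median correction at +3.8 kcal/mol, and four in five of the corrections lie between +3.1 kcal/mol and +4.8 kcal/mol; this step's own correction lies at the upper end of that range.

The class's rule gives a further step's reaction energy with zero-point energy as its electronic reaction energy plus 3.8 kcal/mol, give or take 1.0 kcal/mol, that range's farthest reach from its median; both margins are on the correction between the two kinds of energy, neither on the level's own error.

For this step the coarser estimate is -30.3 kcal/mol, the computed value -30.0 kcal/mol: 0.3 kcal/mol away, inside the coarser rule's margin of 1.1 kcal/mol.

Worked with the class's median, -34.8 kcal/mol plus 3.8 kcal/mol comes to -31.0 kcal/mol, 1.0 kcal/mol from the computed -30.0 kcal/mol, inside the class's margin of 1.0 kcal/mol; on this step the rule by the count of molecules is the closer of the two.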